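I begin with what is drawn: `c1cncc([C:4](COC/[CH:7]=[CH:5]/[CH:9]=[CH2:1])=[CH2:6])c1>>c1cncc([C@:4]23COC[C@H:7]2[CH:5]=[CH:9][CH2:1][CH2:6]3)c1`. C4 carries the pyridine ring, a tether methylene and a double bond to the terminal methylene C6. C7 carries the other tether methylene and a double bond to C5. C5 is joined to C9, and C9 has a double bond to the terminal carbon C1. The tether runs from C4 through a methylene, the oxygen and a second methylene to C7.

Two bonds form: C1-C6 and C7-C4. C9-C5 rises to a double bond. C1-C9, C5-C7 and C6-C4 each drop to a single bond. The product has a six-membered carbocycle fused to a five-membered ether ring. The ring fusion at the transition state is cis.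

The step drawn here, read from left to right, is an intramolecular Diels-Alder reaction.

The forecaster reasoned that both alkene partners were unactivated and that the pyridyl group would help only mildly. The forecaster thought the short tether would help through proximity, but it judged that the tether would also tax the forming bicycle. The forecaster expected the new quaternary carbon at C4 to push the barrier above that of a typical intermolecular parent reaction. The forecaster reasoned that trading two pi bonds for two sigma bonds should release a great deal of energy. It expected the lost conjugation between the pyridine ring and the alkene to give some of that back, and the new quaternary carbon should do the same.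

Now I need a convention: energies are given in electronic energy at ωB97M-V/def2-TZVP//B3LYP-D3(BJ)/def2-SVP in the gas phase, unless something else is named, and a barrier is counted from the reactant at its lowest located minimum. The calculation finds a barrier in electronic energy above the reactant at its lowest located minimum at ωB97M-V/def2-TZVP//B3LYP-D3(BJ)/def2-SVP in the gas phase that comes to 26.3 kcal/mol. The blind forecast of 28.0 kcal/mol for the barrier in electronic energy above the reactant at its lowest located minimum at ωB97M-V/def2-TZVP//B3LYP-D3(BJ)/def2-SVP in the gas phase lies 1.7 kcal/mol over the calculated value and counts as a hit.

Next I move the zero. The path has its own start, and from there I get a barrier in electronic energy above the minimum at the reactant end of the path at ωB97M-V/def2-TZVP//B3LYP-D3(BJ)/def2-SVP in the gas phase that comes to 23.3 kcal/mol.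

Now the level of theory. Keeping the structures of the saddle point and of the minima on both sides as B3LYP-D3(BJ)/def2-SVP gave them, the barrier in electronic energy above the reactant at its lowest located minimum in the gas phase is 20.0 kcal/mol at B3LYP-D3(BJ)/def2-SVP, 23.0 kcal/mol at B3LYP-D3(BJ)/def2-TZVP, 24.4 kcal/mol at M06-2X/6-311+G(d,p), 20.0 kcal/mol at PBE0-D3(BJ)/def2-TZVP and 26.3 kcal/mol at ωB97M-V/def2-TZVP. I take the shifts one at a time. Set against B3LYP-D3(BJ)/def2-SVP, B3LYP-D3(BJ)/def2-TZVP//B3LYP-D3(BJ)/def2-SVP raises the barrier, counted from the reactant at its lowest located minimum, by 2.9 kcal/mol, both in electronic energy in the gas phase. The second comparison is this one: set against B3LYP-D3(BJ)/def2-SVP, M06-2X/6-311+G(d,p)//B3LYP-D3(BJ)/def2-SVP raises the barrier, counted from the reactant at its lowest located minimum, by 4.4 kcal/mol, both in electronic energy in the gas phase. I finish the set here: set against B3LYP-D3(BJ)/def2-SVP, PBE0-D3(BJ)/def2-TZVP//B3LYP-D3(BJ)/def2-SVP moves the barrier, counted from the reactant at its lowest located minimum, by 0.1 kcal/mol, which counts as about the same, both in electronic energy in the gas phase.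

Where does the step lead? The path has a reaction energy of -37.8 kcal/mol in electronic energy between the minima at the two ends of the path at ωB97M-V/def2-TZVP//B3LYP-D3(BJ)/def2-SVP in the gas phase. The same two minima have a reaction energy of -32.8 kcal/mol in electronic energy between the minima at the two ends of the path at B3LYP-D3(BJ)/def2-SVP in the gas phase. The two sides have a reaction energy of -37.5 kcal/mol in electronic energy between the separate, relaxed molecules of the two sides at ωB97M-V/def2-TZVP//B3LYP-D3(BJ)/def2-SVP in the gas phase. The blind forecast of -30.0 kcal/mol for the reaction energy in electronic energy between the separate, relaxed molecules of the two sides at ωB97M-V/def2-TZVP//B3LYP-D3(BJ)/def2-SVP in the gas phase lies 7.5 kcal/mol over the calculated value.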